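`O=[C:6]1[O:4][C@@H:7]2[CH:3]=[CH:5][C@@:1]1(Cl)[C:10](C(F)F)=[CH:9]2`

The bonds in question are C1-C6 and C7-O4, in the reaction `O=[C:6]1[O:4][C@@H:7]2[CH:3]=[CH:5][C@@:1]1(Cl)[C:10](C(F)F)=[CH:9]2>>O=[C:6]=[O:4].FC(F)[c:10]1[c:1](Cl)[cH:5][cH:3][cH:7][cH:9]1`. As drawn, from left to right, this step is a retro-Diels-Alder loss of carbon dioxide from the bicyclic adduct of a 2-pyrone and an alkyne. Both of these bonds break, and no bond forms between atoms that were apart. The reactant `O=[C:6]1[O:4][C@@H:7]2[CH:3]=[CH:5][C@@:1]1(Cl)[C:10](C(F)F)=[CH:9]2` has two bridgehead carbons, C1 and C7, joined by three bridges of two atoms each: the lactone unit C6 and O4, the alkene unit C5 and C3, and the alkene unit C10 and C9. C1 carries a chlorine atom, C7 a hydrogen atom, C10 a difluoromethyl group, and C6 the carbonyl oxygen. Loss of C1-C6 and C7-O4 releases C6 with O4 and the carbonyl oxygen as carbon dioxide, `O=[C:6]=[O:4]`, in which O4-C6 rises to a double bond. In the benzene ring of `FC(F)[c:10]1[cH:9][cH:7][cH:3][cH:5][c:1]1Cl`, C1-C5, C1-C10, C3-C7 and C7-C9, drawn single in the reactant, gain double-bond character, and C5-C3 and C10-C9, drawn double, become ring bonds too. Every barrier here is an electronic energy at B3LYP-D3(BJ)/def2-SVP; each barrier stands above the reactant at its lowest located minimum; nothing was optimised in a solvent model: the gas-phase geometries are kept, and the energy in such a model is computed on them as they are. For this step the calculation gives a barrier of 13.9 kcal/mol in the gas phase and of 13.7 kcal/mol in a conductor-like polarizable continuum model of acetonitrile, a shift of -0.2 kcal/mol with the change of medium. Across the 367 steps counted in this class, the barrier shifts by a median of -1.0 kcal/mol, in eight of ten steps by -1.8 kcal/mol to -0.2 kcal/mol; this step, itself counted, lies at the upper edge of that span. If a further step of this class is in question, take 1.0 kcal/mol off its barrier in the gas phase to estimate the one in the conductor-like model of acetonitrile, in most cases within 0.8 kcal/mol, the span's greatest distance from the median; the margin is on the shift alone, not on how true the continuum model is; with 0.8 kcal/mol of margin on 1.0 kcal/mol, eight cases of ten share the sign of the shift, while its size runs from -1.8 kcal/mol to -0.2 kcal/mol. Taking this step as the case, 13.9 kcal/mol less 1.0 kcal/mol is 12.9 kcal/mol; the calculation in the conductor-like model of acetonitrile gives 13.7 kcal/mol, and that leaves 0.8 kcal/mol, inside the margin; the barrier in the gas phase, left as it is, lies 0.2 kcal/mol from the value computed in the conductor-like model of acetonitrile: nearer than the rule's estimate.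

How often such an estimate holds was counted on some computed cases of the class; for further cases it may hold less often.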